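Student: Which bonds change when methanol meets this ketone, and how high is the barrier?

Tutor: Start with the groups at the reacting atoms, read straight from the drawing: `[CH3:9][OH:8].COCC[C:7](C)=[O:6]>>[CH2:9]=[O:8].COCC[C@H:7](C)[OH:6]`. The step drawn here, read from left to right, is an uncatalysed transfer of two hydrogens from an alcohol to a carbonyl group.

The alcohol is methanol, `[CH3:9][OH:8]`. Its carbon, C9, carries three hydrogens, one of them the named H9, and its only other neighbour is O8. That oxygen carries the named hydrogen H8. The partner is a ketone, `COCC[C:7](C)=[O:6]`. Its carbonyl carbon, C7, is double-bonded to O6 and carries two carbon groups: a methyl group on one side and, on the other, a two-carbon chain that ends in a methoxy group. Neither C7 nor O6 bears a hydrogen in the ketone. The ether oxygen of the chain lies outside the named atoms, and none of its bonds changes.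

Now the named hydrogens. H9-C9 breaks and H9-C7 forms, which places H9 on the ketone's carbon. O8-H8 breaks and H8-O6 forms, which places H8 on the ketone's oxygen. That makes two bonds that form and two that break, all four of them to hydrogen. C9-O8 rises to a double bond, and C7-O6 drops to a single bond. All six changes belong to the same step as drawn.

On the right stand formaldehyde, `C=O`, and a secondary alcohol, `COCC[C@H:7](C)[OH:6]`. In that alcohol C7 now bears a hydrogen, a hydroxyl group, the methyl group and the methoxy-bearing chain, four different groups drawn in one defined configuration.

B3LYP-D3(BJ)/def2-SVP for energies, geometries and harmonic frequencies alike, ideal gases at 298.15 K and 1 atm each; in this class two molecules meet at the saddle point, and barriers count from the separated molecules. From electronic to Gibbs free energy a barrier adds three changes: zero-point energy, thermal enthalpy, and entropy times minus the temperature. In electronic energy 21.3 kcal/mol, in free energy 31.7 kcal/mol: this reaction's correction comes to +10.4 kcal/mol. Two molecules become one unit at the saddle point, so free motion turns into vibration: the entropy term alone comes to +13.9 kcal/mol. Four in five of 91 counted reactions of the class show a correction from +8.9 kcal/mol to +10.4 kcal/mol, median +9.7 kcal/mol; here it lies at the upper end of that range. Among these reactions a correction of +9.7 kcal/mol brought the electronic barrier to the one in free energy, within a margin of 0.8 kcal/mol, in at least four cases in five. This reaction's own sum, 31.0 kcal/mol, misses the computed 31.7 kcal/mol by 0.7 kcal/mol: inside the margin. B3LYP-D3(BJ)/def2-SVP puts this step's electronic barrier too low: on the same geometries ωB97M-V/def2-TZVP gives 31.5 kcal/mol.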